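Take the groups on the reacting atoms in `C=[C:6]([NH:9]N)[CH2:7]O>>O[CH3:7].C=[C:6]=[N:9]N`. What does C6 carry? It is an alkene carbon with a methylene end on its double bond, and its two single bonds run to C7 and N9. C7 is a methylene carbon bearing a hydroxyl group, and N9 is the inner nitrogen of a hydrazine unit, bearing H9 and an amino group. The steps of one class all share one pattern of changing bonds between the same elements; in this step a carbon-hydrogen bond forms, a carbon-carbon bond breaks, a hydrogen-nitrogen bond breaks and a carbon-nitrogen single bond becomes a double bond; the members are steps that start from one molecule, taken from two public data sets and computed anew. In the steps of one class the same bonds change and the same ones share an atom; the members have at most 9 non-hydrogen atoms. Now read the labels one bond at a time. Where does H9 stand in the products? It stands on C7: C7-H9 forms and N9-H9 breaks. What happens to the carbon skeleton? C7-C6 breaks in the same step, and N9-C6 rises to a double bond. Which atoms make up the ring at the saddle point? C6, C7, H9 and N9 form a ring of four atoms there. What comes out of it? The reactant gives two molecules: methanol, with H9 as the new hydrogen on C7, and a chain in which C6 now bears two double bonds, one to the methylene end and one to N9, which bears the amino group alone. Measured from the minimum at the reactant end of the path, the two barriers share one level, B3LYP-D3(BJ)/def2-SVP in the gas phase, which also gave geometries and harmonic frequencies; in this class one molecule passes through the saddle point. Zero-point energy is what a molecule's vibrations keep at absolute zero; a barrier takes in its change from starting point to saddle point. The electronic barrier of this step, 97.9 kcal/mol, becomes 91.6 kcal/mol with zero-point energy: the correction amounts to -6.3 kcal/mol. Over 163 counted steps of the class: a median correction of -5.1 kcal/mol, -6.6 kcal/mol to -3.5 kcal/mol for four in five; this step's correction lies inside that range. Taking 5.1 kcal/mol off the electronic barrier of each of these steps gave the one with zero-point energy to within 1.6 kcal/mol in at least four cases in five: the margin to keep. On this step the rule predicts 92.8 kcal/mol, the calculation finds 91.6 kcal/mol, 1.2 kcal/mol away, inside the margin.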